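What could the forecaster see, and what was hidden from it? It saw the drawn structures, the list of bonds that change, the level and the medium. It saw no length, no bond order and no energy. The reactant is `O=[S:4]1(=O)[CH2:1][CH:3]=[CH:9][C@H:5]1c1ccccc1F`, a five-membered ring in which S4 is joined to the methylene carbon C1 and to C5, the carbon that bears the fluorophenyl group. The products are `O=[S:4]=O` and the diene `[CH2:1]=[CH:3]/[CH:9]=[CH:5]\c1ccccc1F`. Reading the drawings, C1-S4 breaks and C5-S4 breaks. C1-C3 rises to a double bond, C9-C5 rises to a double bond, and C3-C9 drops to a single bond.

From this the forecaster reasoned that the two carbon-sulfur bonds should not behave alike. It reasoned that radical or cationic character developing at C5 would be stabilised by the attached ring, while C1 would have no such help. It therefore expected C5-S4 to be the more stretched of the two at the saddle point. Both bonds should, in the forecaster's view, be stretched beyond their normal length yet still short of severed. For the barrier the forecaster thought of the cost of breaking two bonds to sulfur, which it expected to be only partly repaid by the growing diene and by the stable small fragment. The aryl group was expected to trim that cost somewhat. With the bonds partly broken and the diene partly formed, the forecaster concluded that the transition state would be central.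

What has to be known first? Whether there is a single saddle point to speak of at all: in the calculation, the path runs in one stage. Then the geometry. Where does the methylene side start, and where does it stand at the top? The optimised structures have C1-S4 at 1.84 Å at the reactant end of the path and then C1-S4 at 2.22 Å at the transition state. The forecast of 2.22 Å for C1-S4 came out exactly right, which counts as a hit. And the side that carries the fluorophenyl group? There the computed path begins with C5-S4 at 1.89 Å at the reactant end of the path and reaches C5-S4 at 2.50 Å at the transition state. On this second distance, the forecast of 2.50 Å for C5-S4 came out exactly right, which counts as a hit.

A length alone does not say how much bonding is left. For that a definition is needed: the bond orders are of Wiberg's kind, in the IAO basis and the charges are IAO charges, at B3LYP-D3(BJ)/def2-SVP. By that measure the saddle point keeps a C1-S4 bond order of 0.40 at the transition state and a C5-S4 bond order of 0.24. How far has the carbon chain come along? It shows a C1-C3 bond order of 1.33, a C9-C5 bond order of 1.35 and a C3-C9 bond order of 1.52. How far along are the two bonds to sulfur? C1-S4 has covered 48% of the way to its product bond order, and C5-S4 has covered 65% of the way to its product bond order. In the calculation's own average, on average the two breaking bonds stand at 56% of their change in bond order. As to where the saddle point lies along the way: the blind forecast that the transition state would be central holds: the saddle point is central.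

Does sulfur change its charge as it leaves? The calculation finds a charge of 1.89 e on S4 at the reactant end of the path and a charge of 1.50 e on S4 at the transition state.

Only now the energy, and before any value the convention must be fixed: barriers are counted from the reactant at its lowest located minimum; unless something else is named they are given in electronic energy, in the gas phase, at ωB97M-V/def2-TZVP//B3LYP-D3(BJ)/def2-SVP. How does the far side of the reaction stand? The computed balance is a reaction energy in electronic energy between the separate, relaxed molecules of the two sides at ωB97M-V/def2-TZVP//B3LYP-D3(BJ)/def2-SVP in the gas phase that comes to 15.4 kcal/mol. Does a surrounding medium matter to the climb? For the one tested here, going from the gas phase to the SMD (solvation model based on density) continuum model of acetonitrile at B3LYP-D3(BJ)/def2-SVP, in electronic energy, raises the barrier, counted from the reactant at its lowest located minimum, by 1.1 kcal/mol. How high, finally, is the climb itself? The saddle point stands for a barrier in electronic energy above the reactant at its lowest located minimum at ωB97M-V/def2-TZVP//B3LYP-D3(BJ)/def2-SVP in the gas phase that comes to 33.5 kcal/mol. The blind forecast of 31.0 kcal/mol for the barrier in electronic energy above the reactant at its lowest located minimum at ωB97M-V/def2-TZVP//B3LYP-D3(BJ)/def2-SVP in the gas phase came out 2.5 kcal/mol too low.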